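The methylsulfonyl member: `[CH2:1]=[N+:3]=[N-:8].CS(=O)(=O)/[CH:2]=[CH:4]/C>>CS(=O)(=O)[C@@H:2]1[CH2:1][N:3]=[N:8][C@H:4]1C`. The methyl member: `[CH2:1]=[N+:3]=[N-:8].C/[CH:2]=[CH:4]/C>>C[C@H:2]1[CH2:1][N:3]=[N:8][C@@H:4]1C`. The pair shown is made of two reactions of a single class: each time, from left to right as drawn, a 1,3-dipolar cycloaddition of a diazo compound to an alkene.

The diazo partner `[CH2:1]=[N+:3]=[N-:8]` is the same on the left-hand side of both reactions: a chain of C1, N3 and N8, with a positive formal charge on N3 and a negative formal charge on N8. Beside it on that side stands, in each case, an alkene with a C2-C4 double bond and a methyl group on C4. The right-hand side of each reaction is a single molecule, a ring of five atoms running C1, C2, C4, N8, N3. Two bonds are new in that ring: C1-C2 forms and N8-C4 forms. C1-N3 drops to a single bond. C2-C4 drops to a single bond. The formal charges on N3 and N8 are gone. The one group that is changed is the one on C2: the methylsulfonyl member has a methylsulfonyl group there, bonded through sulfur, and the methyl member has a methyl group. On both sides of each reaction this group stands directly on C2, an atom whose bonds change, and it is one atom away from C4.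

One definition serves both members: right-hand side less left-hand side, taken between the separate, relaxed molecules of the two sides; neither kind of energy has structures of its own: structures and harmonic frequencies are those of B3LYP-D3(BJ)/def2-SVP; lower means further towards the negative; at 1.0 kcal/mol or less apart, two reaction energies are too close to call; the four reaction energies are computed at B3LYP-D3(BJ)/def2-SVP for the gas phase; each free energy is that of ideal gases at 1 atm and 298.15 K; two molecules end as one in both reactions: translation and rotation are given up for vibration, a loss of entropy that the free energy counts and the electronic energy does not. The reaction energies in electronic energy are -37.2 kcal/mol (the methylsulfonyl member) and -33.0 kcal/mol (the methyl member): a difference of 4.2 kcal/mol, and the methylsulfonyl member lies lower. For the reaction energy in free energy the calculation returns -19.1 kcal/mol for the methylsulfonyl member and -15.2 kcal/mol for the methyl member: a difference of 3.9 kcal/mol, and the methylsulfonyl member lies lower. Run the methyl member's reaction forwards and the methylsulfonyl member's backwards, on paper: the energy of that exchange is the methyl member's reaction energy less the methylsulfonyl member's. As the kind of energy changes, the methylsulfonyl member's reaction energy shifts by +18.1 kcal/mol, the methyl member's by +17.8 kcal/mol; that takes the difference from +4.2 kcal/mol to +3.9 kcal/mol: a change of 0.3 kcal/mol. In this class, where 134 pairs of 154 reactions are counted, a pair's difference changes by a median of 0.4 kcal/mol, against 17.9 kcal/mol for a reaction energy alone, both as sizes; in eight pairs out of ten the change is 0.8 kcal/mol or less; of 94 pairs with a lower member in electronic energy, that member is still the lower in free energy in 83, the other one in none, and the call is too close in 11; the pairs counted for the class include this pair. For one more pair from the class, the difference in free energy can be put equal to the one in electronic energy, a rule that is off by 0.8 kcal/mol or less eight times out of ten; the ranking is kept in 83 of 94 ranked pairs; for a single reaction energy the median shift is 17.9 kcal/mol: at least twice a difference's 0.4 kcal/mol; the accuracy of the harmonic treatment is not what these counts test. For this pair the rule is off by 0.3 kcal/mol, a miss within the 0.8 kcal/mol that covers eight pairs in ten; and the methylsulfonyl member keeps the lower reaction energy from electronic energy to free energy.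

How often such an estimate holds was counted on some computed cases of the class; for further cases it may hold less often.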